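Let us put the step on the board, labels and all: `COC(=O)[C@@:3]12C[C@H](NC(C)=O)[C@@H:7]([CH:4]=[CH:2]1)[O:8][C:5]2=O>>COC(=O)[C:3]1=[CH:2][CH:4]=[CH:7][C@@H](NC(C)=O)C1.O=[C:5]=[O:8]`.

To the forecaster, the first thing to see here was a lactone bridge that would leave as carbon dioxide in one concerted event. As drawn, from left to right, this step is a retro-Diels-Alder loss of carbon dioxide from the bicyclic adduct of a 2-pyrone and an alkene. Let us read the drawing with care. C3 is a quaternary carbon that carries the ester group, C5 is the lactone carbonyl carbon, and C7 carries the ring oxygen O8, next to the carbon with the acetamido group. The bonds that break are C3-C5 and C7-O8. Once they are gone, C3-C2 and C4-C7 each rise to a double bond, C2-C4 drops to a single bond, and O8-C5 gains double-bond character in the carbon dioxide.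

The forecaster expected a large driving force from the release of so stable a small molecule and from a diene conjugated with the ester group on C3. It reasoned that this driving force should keep the barrier from being very high. It judged that the s-cis ester group would add an electrostatic penalty to that barrier. The forecaster reasoned that the ester group on C3 could delocalize charge or radical character as C3-C5 stretched. It reasoned that this carbon-carbon bond would be the intrinsically weaker of the two, so it expected C3-C5 to be the more stretched bond at the transition state. The forecaster expected C7-O8 to stretch somewhat less, with only the allylic position of C7 to help it. It expected a central transition state because both bonds should be beyond bonding distance while the diene should be only partly formed.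

Now we turn to the calculation. Before any energy goes on the board, we need the convention: unless something else is named, an energy here is an electronic energy with zero-point energy at ωB97M-V/def2-TZVP on geometries from B3LYP-D3(BJ)/def2-SVP in the gas phase, and a barrier is counted from the reactant at its lowest located minimum. The two ends of the step come in with a reaction energy in electronic energy with zero-point energy between the separate, relaxed molecules of the two sides at ωB97M-V/def2-TZVP//B3LYP-D3(BJ)/def2-SVP in the gas phase that comes to -9.1 kcal/mol. The saddle point between them has a single imaginary frequency of 483i cm-1. For the climb itself, with the saddle point and the minima on both sides kept as optimised at B3LYP-D3(BJ)/def2-SVP, the barrier in electronic energy with zero-point energy above the reactant at its lowest located minimum in the gas phase comes to 24.2 kcal/mol at B3LYP-D3(BJ)/def2-SVP, 23.8 kcal/mol at B3LYP-D3(BJ)/6-31G(d), 22.6 kcal/mol at B3LYP-D3(BJ)/def2-TZVP, 30.0 kcal/mol at ωB97X-D/def2-TZVP and 31.6 kcal/mol at ωB97M-V/def2-TZVP. The blind forecast of 29.0 kcal/mol for the barrier in electronic energy with zero-point energy above the reactant at its lowest located minimum at ωB97M-V/def2-TZVP//B3LYP-D3(BJ)/def2-SVP in the gas phase came out 2.6 kcal/mol too low.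

On to the geometry. For the carbon-carbon bond, the optimised structures have C3-C5 measuring 1.54 Å at the reactant end of the path and C3-C5 measuring 1.79 Å at the transition state. The forecast of 2.25 Å for C3-C5 came out 0.46 Å too long. At C7 we find C7-O8 measuring 1.46 Å at the reactant end of the path and C7-O8 measuring 2.18 Å at the transition state. The forecast of 2.05 Å for C7-O8 came out 0.13 Å too short, which counts as a hit. But the guess that C3-C5 would be the more stretched bond at the transition state did not hold: C7-O8 has lengthened more. Of the stretching of the two breaking bonds in the imaginary mode, C3-C5 makes up 61%.

How far has each bond come at the saddle point? By bond order is meant the Wiberg bond order in the IAO basis, by charge the IAO charge, at B3LYP-D3(BJ)/def2-SVP. On the departing oxygen we read a charge of -0.34 e on O8 at the reactant end of the path and a charge of -0.46 e on O8 at the transition state. Within the ring, the saddle point carries a C3-C2 bond order of 1.20, a C4-C7 bond order of 1.40 and a C2-C4 bond order of 1.49. The departing fragment has an O8-C5 bond order of 1.48. The two breaking bonds stand at a C3-C5 bond order of 0.59 and a C7-O8 bond order of 0.27. C3-C5 has covered 35% of the way to its product bond order, and C7-O8 has covered 70% of the way to its product bond order. On average the two breaking bonds stand at 53% of their change in bond order. As to the place of the saddle point along the path, the blind forecast that the transition state would be central holds: the transition state is central.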